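The groups next to the metal open this step, drawn here with their carbonyl partner: `c1ccc(-n2nncc2OC[C:2](c2ccccc2)=[O:6])cc1.[IrH+:1]1<-2<-3<-4<-5(<-[NH:3](C)CC[O:5]1)<-[cH]1[cH]2[cH]5[cH]3[cH-]41>>c1ccc(-n2nncc2OC[C@@H:2](c2ccccc2)[OH:6])cc1.[Ir+:1]<-1<-2<-3<-45([N:3](CC[O:5]5)C)<-[cH-]5[cH]4[cH]1[cH]3[cH]25`. In the starting complex Ir1 carries cyclopentadienyl and an amino alkoxide. H1 sits on Ir1 and H3 on N3, which also bears a methyl group and a carbon chain leading to O5, completing a ring with Ir1. Both energies and geometries stem from OrbMol v2, which is a neural network potential. The partner is a ketone with C2 bonded to O6, to a phenyl group, and to a methylene group whose oxygen links it to a triazole ring carrying another phenyl group. Arrows in the drawing mark ligand atoms that lend electrons to the metal, and neighbouring carbons with arrows are held side-on as one unit. The whole is neutral, as the charges drawn on the metal and on its ring cancel. The drawing shows a transfer of two hydrogens, one from iridium and one from nitrogen, to a carbonyl group. As drawn, C2-H1 and O6-H3 form while Ir1-H1 and N3-H3 break.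

The drawing leaves several matters open. Do the partners stay together as they react? The two molecules form one complex at the start and at the end. Which side of the carbonyl group takes H1? The aromatic ring on C2 points away from the ring ligand of Ir1, and the opposite arrangement was not computed. In what order do the hydrogens travel? The hydride still bridges metal and carbon at the transition state, nearer to carbon, while the proton is on the move.

The distances trace this passage. Ir1-H1 is 1.59 Å at the start and 1.95 Å at the transition state, and at the start N3-H3 is 1.02 Å, at the saddle point 1.11 Å. C2-H1 is 1.22 Å at the saddle point and 1.10 Å at the end, and O6-H3 is 0.98 Å at the end. No length is given for O6-H3 at the saddle point, where the method is less sure. At the saddle point the angle Ir1-H1-C2 comes to 155°. The carbonyl group itself reads as follows: O6-C2 is 1.21 Å at the start, 1.31 Å in the transition state and 1.41 Å at the end. On the chelate, Ir1-N3 measures 2.10 Å at the saddle point, against 2.15 Å at the start and 1.94 Å at the end. At the transition state Ir1-O5 is 1.98 Å; it is 2.05 Å at the start and 1.96 Å at the end.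

OrbMol v2 imitates ωB97M-V/def2-TZVPD, and a small network taught at that level on similar steps corrected the electronic energies. What energy does the passage demand, and where does the end lie? The scale is gas-phase electronic energy, from the starting minimum. The step requires a climb of 15.8 kcal/mol to the saddle point. A single arrangement and conformer of the partners was followed, and a lower one may exist. Opposite it stands a return barrier of 14.6 kcal/mol. The end lies 1.2 kcal/mol above the start, and zero-point energy is left out of the electronic energies. The other steps of the cycle were not calculated.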